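Two new bonds have to be made in `c1csc([C:2]#[N+:4][O-:6])c1.CS(=O)(=O)/[CH:7]=[CH:1]/C>>CS(=O)(=O)[C@H:7]1[O:6][N:4]=[C:2](c2cccs2)[C@@H:1]1C`: C2-C1 and O6-C7. C2 is the carbon that carries the thiophene ring, C1 carries the methyl group, and C7 carries the methylsulfonyl group. No pair of atoms bonded on the left is parted on the right: C1-C7, a double bond in the alkene, drops to a single bond, and C2-N4, drawn triple on the left, stands double in the product. O6 stays bonded to N4, and the formal charges drawn on these two atoms are gone from the product. The step drawn here, read from left to right, is a 1,3-dipolar cycloaddition of a nitrile oxide to an alkene.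

The saddle point of this step and the minima on both sides were optimised at B3LYP-D3(BJ)/def2-SVP, in the gas phase. At the saddle point the reacting atoms form a ring of five atoms. How high does this saddle point stand at the level of its own optimisation? What barrier does each of the other levels give on these geometries, and how far does each value lie from the first one?

Unless something else is named, barriers are counted from the separated molecules and given in electronic energy, in the gas phase, at B3LYP-D3(BJ)/def2-SVP. The optimisation itself yields a 6.3 kcal/mol barrier in electronic energy above the separated molecules at B3LYP-D3(BJ)/def2-SVP in the gas phase. The first single point on these geometries gives a 16.6 kcal/mol barrier in electronic energy above the separated molecules at B3LYP/def2-SVP//B3LYP-D3(BJ)/def2-SVP in the gas phase. The second, on a change of basis set alone, has a 5.3 kcal/mol barrier in electronic energy above the separated molecules at B3LYP-D3(BJ)/6-31G(d)//B3LYP-D3(BJ)/def2-SVP in the gas phase. Two single points with a further functional remain, taken one basis set after the other. The first of this pair gives a 12.3 kcal/mol barrier in electronic energy above the separated molecules at ωB97X-D/6-311+G(d,p)//B3LYP-D3(BJ)/def2-SVP in the gas phase. The second of the pair has a 15.4 kcal/mol barrier in electronic energy above the separated molecules at ωB97X-D/def2-TZVP//B3LYP-D3(BJ)/def2-SVP in the gas phase.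

Now the product side, taken in the same sequence. The optimised minima give a reaction energy of -45.4 kcal/mol in electronic energy between the separate, relaxed molecules of the two sides at B3LYP-D3(BJ)/def2-SVP in the gas phase. The first single point yields a reaction energy of -36.2 kcal/mol in electronic energy between the separate, relaxed molecules of the two sides at B3LYP/def2-SVP//B3LYP-D3(BJ)/def2-SVP in the gas phase. From the second comes a reaction energy of -48.3 kcal/mol in electronic energy between the separate, relaxed molecules of the two sides at B3LYP-D3(BJ)/6-31G(d)//B3LYP-D3(BJ)/def2-SVP in the gas phase. The third has a reaction energy of -48.7 kcal/mol in electronic energy between the separate, relaxed molecules of the two sides at ωB97X-D/6-311+G(d,p)//B3LYP-D3(BJ)/def2-SVP in the gas phase. The fourth gives a reaction energy of -45.4 kcal/mol in electronic energy between the separate, relaxed molecules of the two sides at ωB97X-D/def2-TZVP//B3LYP-D3(BJ)/def2-SVP in the gas phase.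

That leaves the distance of each barrier from the value of the optimisation. For the first single point, with B3LYP-D3(BJ)/def2-SVP as the reference, B3LYP/def2-SVP//B3LYP-D3(BJ)/def2-SVP gives a barrier, counted from the separated molecules, that is 10.3 kcal/mol higher, in electronic energy in the gas phase. For the second, with B3LYP-D3(BJ)/def2-SVP as the reference, B3LYP-D3(BJ)/6-31G(d)//B3LYP-D3(BJ)/def2-SVP moves the barrier, counted from the separated molecules, by no more than 1.0 kcal/mol, in electronic energy in the gas phase: the two values count as about the same. For the third, with B3LYP-D3(BJ)/def2-SVP as the reference, ωB97X-D/6-311+G(d,p)//B3LYP-D3(BJ)/def2-SVP gives a barrier, counted from the separated molecules, that is 6.0 kcal/mol higher, in electronic energy in the gas phase. For the fourth, with B3LYP-D3(BJ)/def2-SVP as the reference, ωB97X-D/def2-TZVP//B3LYP-D3(BJ)/def2-SVP gives a barrier, counted from the separated molecules, that is 9.1 kcal/mol higher, in electronic energy in the gas phase.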